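The forecaster saw the two structures, `C=[CH:4][C@@H:2](O)/[C:1](N)=[N:6]/C` and `C=CN(C)/C(N)=C/O`, the bonds that change, the level and the medium. It saw no energy, no length and no bond order from the calculation.

What do the drawn structures say? In the reactant C4 is a vinyl carbon attached to C2, and C2 also carries the hydroxyl group. C2 is attached to C1, which bears the amino group and is doubly bonded to N6, the nitrogen with the methyl group. In the product the vinyl group stands on N6. So C4-N6 forms and C2-C4 breaks. C2-C1 rises to a double bond. C1-N6 drops to a single bond.

How did the forecaster picture the event? The forecaster pictured a cyclic sigmatropic shift with no charge separation and no proton transfer. It reasoned that both partial bonds would be long and alike in their degree of change.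

How high did it set the barrier? The forecaster reasoned that the hydroxyl group on C2 would ease the breaking of the neighbouring sigma bond. It thought that N6 would bond readily to the vinyl carbon, and that the amino group on C1 would spread electron density over the fragment. The barrier should then lie under that of a plain hydrocarbon rearrangement of the same kind.

What lengths did it choose? The forecaster argued that the breaking carbon-carbon bond would be clearly stretched. The forming carbon-nitrogen bond should be somewhat longer still at the saddle point.

Where along the path did it put the saddle point? The forecaster reasoned that the pi bonds would reorganise along with the sigma bonds and that the energy change would be small, so the transition state should lie near the midpoint.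

Now the calculation, beginning with the geometry. The reacting atoms C4, C2, C1 and N6 form a ring of four atoms at the transition state, which has a single imaginary frequency of 430i cm-1. For the forming bond the optimised saddle point has a C4-N6 distance of 1.57 Å at the transition state. On this length, the forecast of 2.10 Å for C4-N6 came out 0.53 Å too long.

The breaking bond starts from a C2-C4 distance of 1.50 Å at the reactant end of the path and reaches a C2-C4 distance of 1.81 Å at the transition state. The forecast of 2.05 Å for C2-C4 came out 0.24 Å too long.

What does the climb cost? A word on conventions: the level is B3LYP-D3(BJ)/def2-SVP in the gas phase and the energies are given in electronic energy, unless something else is named; a barrier is counted from the minimum at the reactant end of the path. On the same geometries a second functional gives a barrier in electronic energy above the minimum at the reactant end of the path at M06-2X/def2-TZVP//B3LYP-D3(BJ)/def2-SVP in the gas phase that comes to 67.2 kcal/mol. A third gives a barrier in electronic energy above the minimum at the reactant end of the path at ωB97M-V/def2-TZVP//B3LYP-D3(BJ)/def2-SVP in the gas phase that comes to 66.9 kcal/mol. At the level of the geometries the molecule meets a barrier in electronic energy above the minimum at the reactant end of the path at B3LYP-D3(BJ)/def2-SVP in the gas phase that comes to 64.3 kcal/mol. Set beside that value, the blind forecast of 28.0 kcal/mol for the barrier in electronic energy above the minimum at the reactant end of the path at B3LYP-D3(BJ)/def2-SVP in the gas phase came out 36.3 kcal/mol too low.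

How far have the bonds come at the saddle point? Here bond orders are Wiberg bond orders in the IAO basis and charges are IAO charges. By this count C4-N6 has covered 67% of the way to its product bond order at the transition state, while C2-C4 has covered 36% of the way to its product bond order. The two bonds are thus less alike in their degree of change than the forecaster expected, with the forming bond ahead. Across both, on average the two forming and breaking bonds stand at 52% of their change in bond order. As for the place of the saddle point on the path, the blind forecast that the transition state would be central holds: the transition state is central.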